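At one end of the two-carbon chain in `C[Se@](=O)CCc1ccncc1` stands a selenium atom bearing a methyl group and an oxygen; at the other stands a pyridine ring, joined through the carbon opposite its nitrogen. With labels, the step is drawn as `C[Se@:6](=[O:9])[CH2:5][CH2:3]c1ccncc1>>C[Se:6][OH:9].c1cc([CH:3]=[CH2:5])ccn1`. As drawn, from left to right, this step is a selenoxide syn elimination.

In the labelled reactant, Se6 carries O9 by a double bond, is drawn with a defined configuration, and is bonded to the methylene carbon C5. C5 is joined to C3, and C3 bears the pyridine ring, one unnamed hydrogen and H3. The product side holds two separate molecules. One is `C[Se:6][OH:9]`, in which Se6 bears a methyl group and a hydroxyl group made up of O9 and the former H3. The other is `[CH2:5]=[CH:3]c1ccncc1`, a pyridine ring carrying a vinyl group whose carbons are C3 and C5. The new bond is H3-O9: H3 passes from C3 to O9, and H3-C3 breaks. C5-Se6 breaks as well, which parts the selenium fragment from the carbon chain. C3-C5 rises to a double bond, with C5 as the terminal methylene carbon and C3 as the carbon on the ring. Between Se6 and O9 the drawing shows a double bond on the left and a single bond on the right.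

All energies are electronic energies in the gas phase; the geometries come from B3LYP-D3(BJ)/def2-SVP and stay the same at both levels; each reaction energy is taken between the separate, relaxed molecules of the two sides. At M06-2X/def2-TZVP this step's reaction energy is 0.9 kcal/mol; at ωB97M-V/def2-TZVP it is 1.9 kcal/mol: the reaction energy shifts by +1.0 kcal/mol. In this class, with 99 steps counted, the same change of level shifts the reaction energy by +1.0 kcal/mol in the median, by +0.6 kcal/mol to +1.4 kcal/mol in eight of ten; this step, one of those counted, lies inside that span. On a further step of the class, add 1.0 kcal/mol to the value at M06-2X/def2-TZVP, and the result estimates that step's reaction energy at ωB97M-V/def2-TZVP, allowing 0.4 kcal/mol, as far as that span reaches from the median; such a margin covers the move from one level to the other and says nothing of the error left at the second. Worked on this step, 0.9 kcal/mol plus 1.0 kcal/mol makes 1.9 kcal/mol: the value at ωB97M-V/def2-TZVP, to the tenth.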